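`CO/[CH:5]=[CH:1]/[CH:3]=[CH:2]/COC/[CH:7]=[CH:8]/C(F)(F)F`

A methoxy group sits on C5, at one end of the four-carbon unit C5, C1, C3, C2 with its two double bonds. A trifluoromethyl group sits on C8 of the C7-C8 double bond. A tether of a methylene, an oxygen and a second methylene joins C2 to C7. The reaction as drawn is `CO/[CH:5]=[CH:1]/[CH:3]=[CH:2]/COC/[CH:7]=[CH:8]/C(F)(F)F>>CO[C@H:5]1[CH:1]=[CH:3][C@H:2]2COC[C@H:7]2[C@@H:8]1C(F)(F)F`. The step drawn here, read from left to right, is an intramolecular Diels-Alder reaction. C5-C8 and C2-C7 are the two new bonds. C1-C3 rises to a double bond, while C5-C1, C3-C2 and C8-C7 each drop to a single bond. The drawn product holds a five-membered ring with the oxygen in it, fused to a six-membered ring.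

The forecaster reasoned that the methoxy group would concentrate the occupied frontier orbital of the diene at C2. It reasoned that the trifluoromethyl group would concentrate the empty orbital of the dienophile at C7. The tether would also hold those two atoms close, so C2-C7 should change before C5-C8. The forecaster pictured a path of one continuous stage with no intermediate. The forecaster judged the barrier from a mildly activated diene and a moderately activated dienophile. The forecaster mistakenly reasoned that a strongly exothermic reaction should place the transition state roughly midway (the Hammond postulate points to an early one), so it concluded that the transition state would be central.

Unless something else is named, an energy here is an electronic energy at B3LYP-D3(BJ)/def2-SVP in the gas phase, and a barrier is counted from the minimum at the reactant end of the path. Bond orders are Wiberg bond orders in the IAO basis and charges are IAO charges. For the pair C5-C8 and C2-C7, at 4% of the stretch of the path in which the bonds change the electronic energy at B3LYP-D3(BJ)/def2-SVP in the gas phase is 9.1 kcal/mol above the minimum at the reactant end of the path, with C5-C8 at 2.78 Å (bond order 0.05), C2-C7 at 2.60 Å (0.07). Where does the transition state lie? The transition state lies at 45% of the stretch of the path in which the bonds change. The saddle point carries a barrier of 18.3 kcal/mol in electronic energy above the minimum at the reactant end of the path at B3LYP-D3(BJ)/def2-SVP in the gas phase. Beside it stands a barrier of 22.4 kcal/mol in electronic energy above the minimum at the reactant end of the path at ωB97M-V/def2-TZVP//B3LYP-D3(BJ)/def2-SVP in the gas phase. On height, the blind forecast of 22.0 kcal/mol for the barrier in electronic energy above the minimum at the reactant end of the path at B3LYP-D3(BJ)/def2-SVP in the gas phase lies 3.7 kcal/mol over the calculated value. The blind forecast that the transition state would be central does not hold: judged by how far the bond changes have come, the transition state is early. For the two new bonds, C5-C8 reaches half of its change at 57% of the stretch of the path in which the bonds change, and C2-C7 reaches half of its change at 49% of that stretch. The blind forecast that C2-C7 would change before C5-C8 along the path has the numbers leaning its way: they put C2-C7 ahead, though not by enough on every measure for a firm call. As for the course of the path, the forecast that the path would run in one stage holds: the path has a single stage. Back at C5-C8 and C2-C7, at 51% of the stretch of the path in which the bonds change the electronic energy at B3LYP-D3(BJ)/def2-SVP in the gas phase is 17.8 kcal/mol above the minimum at the reactant end of the path, with C5-C8 at 2.30 Å (bond order 0.38), C2-C7 at 2.05 Å (0.52). At 51% of that stretch the path is not yet at its end: the energy there lies 50.0 kcal/mol above the minimum at the product end of the path. The step as a whole carries a -32.2 kcal/mol reaction energy in electronic energy between the minima at the two ends of the path at B3LYP-D3(BJ)/def2-SVP in the gas phase.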